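When `[N-]=[N+]=O` adds across the triple bond of `CC#Cc1cccc(F)c1`, which alkyne carbon takes the oxygen and which takes the terminal nitrogen?

The answer starts from the labelled molecules, `[N-:6]=[N+:1]=[O:2]` and `C[C:4]#[C:8]c1cccc(F)c1`. In the three-atom chain, O2 and N6 are the two ends and N1 stands in the middle. As drawn, N1 carries a formal positive charge, N6 a formal negative charge and O2 no formal charge. In the alkyne, C4 carries the methyl group and C8 carries the aryl ring, whose fluorine stands meta to the triple bond. Each end of the chain must bond to one alkyne carbon, and there are two ways of pairing them.

Path 1 is drawn as `[N-:6]=[N+:1]=[O:2].C[C:4]#[C:8]c1cccc(F)c1>>C[c:4]1[o:2][n:1][n:6][c:8]1-c1cccc(F)c1`. Here O2-C4 forms and N6-C8 forms, and the product is `Cc1onnc1-c1cccc(F)c1`. Path 2 is drawn as `[N-:6]=[N+:1]=[O:2].C[C:4]#[C:8]c1cccc(F)c1>>C[c:4]1[n:6][n:1][o:2][c:8]1-c1cccc(F)c1`. Here O2-C8 forms and N6-C4 forms, and the product is `C[c:4]1[n:6][n:1][o:2][c:8]1-c1cccc(F)c1`. Both products contain a ring of five atoms. Reading round the first product, the methyl-bearing carbon is bonded to oxygen, oxygen to the central nitrogen, that nitrogen to the other nitrogen, the other nitrogen to the aryl-bearing carbon, and that carbon back to the methyl-bearing carbon. In the second product, the two alkyne carbons have swapped their partners, so the oxygen is bonded to the aryl-bearing carbon. The methyl group and the aryl ring stay on their own carbons on both paths. O2 stays bonded to N1, N1 to N6 and C4 to C8.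

Three questions are open. How far have the new bonds come at each transition state? What barrier does each path have? And what differs between the two transition states?

For the bonds and charges, by bond order is meant the Wiberg bond order in the IAO basis, by charge the IAO charge, at B3LYP-D3(BJ)/def2-SVP. Each transition state holds a ring of five reacting atoms: O2, N1, N6, C4 and C8. Taking the oxygen to C4, the calculation finds O2-C4 at 2.16 Å and N6-C8 at 2.07 Å at the transition state of path 1. Taking the oxygen to C8, the optimised structure has O2-C8 at 2.20 Å and N6-C4 at 2.02 Å at the transition state of path 2. These four distances belong to four different atom pairs: O2 meets C4 on path 1 and C8 on path 2, while N6 meets C8 on path 1 and C4 on path 2. As for where these saddle points stand along the way, the transition state is early in both paths.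

The energies come next, and here the level is ωB97M-V/def2-TZVP//B3LYP-D3(BJ)/def2-SVP in the gas phase, energies are told in electronic energy and a barrier is measured from the separated molecules, save where something else is named. Set side by side, the barrier in electronic energy above the separated molecules at ωB97M-V/def2-TZVP//B3LYP-D3(BJ)/def2-SVP in the gas phase on path 1, 30.2 kcal/mol, and that on path 2, 30.3 kcal/mol, are about the same. Stated as a gap, the barrier in electronic energy above the separated molecules at ωB97M-V/def2-TZVP//B3LYP-D3(BJ)/def2-SVP in the gas phase of path 2 and that of path 1 lie 0.1 kcal/mol apart, which counts as about the same. On the question put at the start, path 1 and path 2 lie too close to name a winner.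

What, then, do the two transition states show atom by atom? For the two ends of the chain, the two paths are about the same in the charge on O2 and the charge on N6, all at the transition state. The alkyne carbons remain. On the first fork the calculation places C4 with a charge of 0.03 e at the transition state of path 1 and C8 with a charge of -0.06 e. On the second fork the same two atoms appear as C4 with a charge of -0.02 e at the transition state of path 2 and C8 with a charge of -0.01 e.

And the two products? The reaction energy in electronic energy between the separate, relaxed molecules of the two sides at ωB97M-V/def2-TZVP//B3LYP-D3(BJ)/def2-SVP in the gas phase on path 1, -45.4 kcal/mol, and that on path 2, -44.4 kcal/mol, are about the same.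

One further pair of barriers remains: the barrier in electronic energy above the separated molecules at B3LYP-D3(BJ)/def2-SVP in the gas phase on path 1, 24.8 kcal/mol, and that on path 2, 24.8 kcal/mol, are about the same.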